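The drawn structures show two partners. In `N#C[C:4]#[N+:1][O-:8]` a cyano group sits on C4, and C4, N1 and O8 stand in a row, with a formal positive charge on N1 and a negative one on O8. In `O=C/[CH:2]=[CH:6]/Cl` the double bond C6-C2 carries an aldehyde group on C2 and a chlorine atom on C6. In the product `N#C[C:4]1=[N:1][O:8][C@H:2](C=O)[C@H:6]1Cl` C4-C6 forms and O8-C2 forms, so a ring closes.

What would one expect for the height of the saddle point? The forecaster reasoned that the cyano group pulls the orbitals of the three-atom partner down. It thought that aldehyde and chlorine leave the alkene short of electrons, so that the pairing should be imperfect. The barrier was expected to lie toward the upper side for this family of ring closures.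

What of the energy released? The forecaster argued that trading two pi bonds for two sigma bonds should release a great deal of energy. It expected the conjugation given up on both partners to trim that release somewhat.

A convention comes before any energy: what follows is electronic energy at ωB97M-V/def2-TZVP on geometries from B3LYP-D3(BJ)/def2-SVP in the gas phase wherever nothing else is named, with each barrier counted from the separated molecules. The saddle point, whose reacting atoms form a ring of five atoms, comes out with a barrier of 15.0 kcal/mol in electronic energy above the separated molecules at ωB97M-V/def2-TZVP//B3LYP-D3(BJ)/def2-SVP in the gas phase. On this height, the blind forecast of 13.0 kcal/mol for the barrier in electronic energy above the separated molecules at ωB97M-V/def2-TZVP//B3LYP-D3(BJ)/def2-SVP in the gas phase lies 2.0 kcal/mol under the calculated value and counts as a hit. The calculation finds a -45.3 kcal/mol reaction energy in electronic energy between the separate, relaxed molecules of the two sides at ωB97M-V/def2-TZVP//B3LYP-D3(BJ)/def2-SVP in the gas phase. The blind forecast of -42.0 kcal/mol for the reaction energy in electronic energy between the separate, relaxed molecules of the two sides at ωB97M-V/def2-TZVP//B3LYP-D3(BJ)/def2-SVP in the gas phase lies 3.3 kcal/mol over the calculated value.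

What does the kind of energy do to the same saddle point? Zero-point energy is the vibrational energy that a molecule keeps even in its lowest state. For that step, going from electronic energy to electronic energy with zero-point energy at B3LYP-D3(BJ)/def2-SVP in the gas phase moves the barrier, counted from the separated molecules, by 0.3 kcal/mol, which counts as about the same. For the following one, going from electronic energy to enthalpy at B3LYP-D3(BJ)/def2-SVP in the gas phase moves the barrier, counted from the separated molecules, by 0.3 kcal/mol, which counts as about the same. The free energy is another matter: going from electronic energy to free energy (harmonic, 1 atm) at B3LYP-D3(BJ)/def2-SVP in the gas phase raises the barrier, counted from the separated molecules, by 11.3 kcal/mol. With the low modes treated differently, going from electronic energy to free energy (low modes after Grimme, 1 atm) at B3LYP-D3(BJ)/def2-SVP in the gas phase raises the barrier, counted from the separated molecules, by 11.8 kcal/mol. At the other standard state the climb appears as a barrier of 24.3 kcal/mol in free energy (harmonic, 1 M) above the separated molecules at ωB97M-V/def2-TZVP//B3LYP-D3(BJ)/def2-SVP in the gas phase.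

From where is the count taken? The two partners can form a complex ahead of the saddle point, and from there the calculation yields a barrier of 18.0 kcal/mol in electronic energy above the complex of the two partners at ωB97M-V/def2-TZVP//B3LYP-D3(BJ)/def2-SVP in the gas phase. On the geometry level itself, counted from the complex of the two partners the barrier in electronic energy at B3LYP-D3(BJ)/def2-SVP in the gas phase is 4.6 kcal/mol higher than counted from the separated molecules. One caution: in a basis of this size each partner borrows the other's basis functions once the two are close, which lowers the complex and the transition state by a few kcal/mol against the separated molecules (basis-set superposition).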